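How high is the barrier when a rhodium hydride hands its hydrogen to a vinyl group? Turn to the drawing.

`[RhH:1]<-1(<-[C-]#[O+])(<-[P](C)(c2ccccc2)C)(<-[C-]#[O+])<-[CH:3](=[CH2:4]1)[C@@]1(O)CC(=O)[C@]2(C(=O)OC)[C@](C)([C@@H]1C)CC[C@H]2C>>[Rh:1](<-[P](c1ccccc1)(C)C)(<-[C-]#[O+])(<-[C-]#[O+])[C@@H:3]([CH3:4])[C@]1(O)[C@H]([C@@]2(C)[C@](C(OC)=O)([C@@H](CC2)C)C(C1)=O)C`

What happens here is a hydride shift from rhodium to the end carbon of a bound alkene. As drawn, C4-H1 forms, and Rh1-H1 and Rh1-C4 break. A neural network potential named OrbMol v2 supplied the energies and coordinates. What does the metal hold? The ligands of Rh1 at the start include dimethylphenylphosphine and two carbon monoxide ligands. Beside them you find H1 and the vinyl group, C3-C4, held side-on. Follow the chain from C3 and you reach a ring carbon bearing a hydroxyl group; that carbon belongs to a fused pair of rings that carries a ketone, a methyl ester and several methyl groups. The alkene starts turned across the bond from Rh1 to H1 and must line up on the way.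

A blind forecaster saw the drawing, the kind of step and a note on the starting form, and no number. It reasoned that turning the alkene and reshuffling the ligands around rhodium would add to the climb, although the saddle point itself would still be the hydrogen transfer to C4. The carbon monoxide ligands left the metal electron-poor and the hydride mobile, while the phosphine held that hydrogen a little tighter, and losing a coordination site relieved crowding. Placing rhodium on C3, directly beside a quaternary carbon bearing the hydroxyl group and the bulky ring, was the hindered branched choice, and the forecaster judged that this would lift the barrier above that of a simple alkene and use up much of the usual downhill drive. It pictured the product as a square-planar secondary alkyl, perhaps helped by a weak contact with the metal or by the neighbouring hydroxyl group. The new carbon-hydrogen bond had to pay for the lost pi bond, the lost bond between rhodium and hydrogen and a strained alkyl bond, and it settled on only a mild descent. It took the saddle point to be early to central and strongly hydride-like, with the bond from rhodium to hydrogen little stretched and the new bond to C4 still long.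

What did the calculation find? OrbMol v2 was fitted to ωB97M-V/def2-TZVPD, and a small network trained at that level on like steps corrected its electronic energies. Zero-point energy is not part of the electronic energies, and a hydrogen moves in this step. Barriers count from the first minimum, in gas-phase electronic energy. The forward step meets a 15.8 kcal/mol barrier. A single starting conformer underlies the barrier. On the barrier the forecaster offered 13.0 kcal/mol, which is 2.8 kcal/mol too low. One arrangement of the ligands was computed. The alkyl faces an activation barrier of 17.3 kcal/mol for the way back. The second minimum sits 1.5 kcal/mol below the first. The forecast of -5.0 kcal/mol for end minus start proved 3.5 kcal/mol too low.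

What does the saddle point look like? Rh1-H1 goes from 1.57 Å before the step to 1.62 Å in the transition structure. The guess of 1.64 Å for Rh1-H1 in the transition structure ended up 0.02 Å too long. How far has the hydrogen travelled? C4-H1 runs from 1.60 Å at the transition state to 1.09 Å after the step. The forecast of 1.70 Å for C4-H1 at the transition state lay 0.10 Å too long. What of the metal and the carbon pair? Rh1-C4 is 2.23 Å at the transition state, and Rh1-C3 stands at 2.14 Å at the saddle point. C3-C4 goes from 1.39 Å before the step to 1.43 Å in the transition state and to 1.53 Å after the step. The angle C3-Rh1-H1 is 77° at the transition state, and at the saddle point the angle Rh1-H1-C4 comes to 87°. Just this one step of the cycle was calculated.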